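`o1[cH:4][cH:3][cH:5][cH:1]1.CC[C:2](C)=[S:6]`

Take the ring of six atoms in which the bonds change, and trace it with your finger: C1, C5, C3 and C4 belong to one partner, S6 and C2 to the other. Here is the step as drawn: `o1[cH:4][cH:3][cH:5][cH:1]1.CC[C:2](C)=[S:6]>>CC[C@@:2]1(C)[C@@H:4]2O[C@@H:1]([CH:5]=[CH:3]2)[S:6]1`. What do you see happen between the two sides? Two bonds form, C4-C2 and C1-S6. C2-S6 drops to a single bond. C4-C3 and C5-C1 each drop to a single bond as well, and C3-C5 rises to a double bond. The ring oxygen stays bonded to C1 and C4, and C2 keeps its methyl and ethyl groups. The step drawn here, read from left to right, is a hetero-Diels-Alder reaction of a diene with a thiocarbonyl compound. The transition state is endo, with ethyl as the reference group.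

Now for the questions. How high is the barrier of this step? Counted from where? And what becomes of the figure once you change the level of theory on the same structures? You need a convention before any figure means anything. Here the level is ωB97M-V/def2-TZVP//B3LYP-D3(BJ)/def2-SVP in the gas phase, energies are told in electronic energy and a barrier is measured from the separated molecules, save where something else is named. So, how high is it? The calculation gives a barrier that comes to 13.0 kcal/mol in electronic energy above the separated molecules at ωB97M-V/def2-TZVP//B3LYP-D3(BJ)/def2-SVP in the gas phase.

From where are you counting, though? The two partners can also meet before any bond changes. The same saddle point then carries a barrier that comes to 16.6 kcal/mol in electronic energy above the complex of the two partners at ωB97M-V/def2-TZVP//B3LYP-D3(BJ)/def2-SVP in the gas phase. How far apart do the two starting points lie? Look at the level of the geometry for this. Counted from the complex of the two partners the barrier in electronic energy at B3LYP-D3(BJ)/def2-SVP in the gas phase is 5.4 kcal/mol higher than counted from the separated molecules. The depth of the complex is no sharp number here: in a double-zeta basis close partners borrow each other's basis functions, and that lowers both the complex and the transition state by a few kcal/mol against the separated molecules.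

Now keep the structures and change the level. What happens to the figure? One set of structures, the saddle point and the minima on both sides as optimised at B3LYP-D3(BJ)/def2-SVP, gives a barrier in electronic energy above the separated molecules in the gas phase of 9.3 kcal/mol at B3LYP-D3(BJ)/def2-SVP, 13.3 kcal/mol at B3LYP-D3(BJ)/def2-TZVP, 9.3 kcal/mol at M06-2X/6-31G(d), 9.2 kcal/mol at PBE0-D3(BJ)/def2-TZVP and 13.0 kcal/mol at ωB97M-V/def2-TZVP. Take the geometry's own level as your reference and go through the others one at a time. From B3LYP-D3(BJ)/def2-SVP to B3LYP-D3(BJ)/def2-TZVP//B3LYP-D3(BJ)/def2-SVP the barrier, counted from the separated molecules, rises by 4.0 kcal/mol; both barriers are in electronic energy in the gas phase. Next, from B3LYP-D3(BJ)/def2-SVP to M06-2X/6-31G(d)//B3LYP-D3(BJ)/def2-SVP the barrier, counted from the separated molecules, moves by 0.0 kcal/mol: the two values count as about the same; both barriers are in electronic energy in the gas phase. Finally, from B3LYP-D3(BJ)/def2-SVP to PBE0-D3(BJ)/def2-TZVP//B3LYP-D3(BJ)/def2-SVP the barrier, counted from the separated molecules, moves by 0.1 kcal/mol: the two values count as about the same; both barriers are in electronic energy in the gas phase.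

Where does the step lead, once you are over the saddle point? The path shows a reaction energy of -2.6 kcal/mol in electronic energy between the minima at the two ends of the path at B3LYP-D3(BJ)/def2-SVP in the gas phase. The step has a reaction energy of -8.1 kcal/mol in electronic energy between the minima at the two ends of the path at ωB97M-V/def2-TZVP//B3LYP-D3(BJ)/def2-SVP in the gas phase.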